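Which bonds have to be made and broken in `O=[C:5]1[CH:6]=[C:2](c2ccc(Br)cc2)[CH2:1]1>>O=[C:5]=[CH:6][C:2](c1ccc(Br)cc1)=[CH2:1]`, and what are the molecules on its two sides? As drawn, from left to right, this step is an electrocyclic ring opening of a cyclobutenone to a vinylketene. C5-C1 has to break, and that is the single bond the drawing takes away; no bond forms between atoms that are apart on the left. Among the bonds that remain, C5-C6 rises to a double bond, C2-C1 rises to a double bond, and C6-C2 drops to a single bond. The left side is a cyclobutenone, with a ring of four carbon atoms. Its carbonyl carbon is C5, its ring double bond joins C6 and C2, and its methylene carbon is C1. The right side is an open chain, the vinylketene: the ketene end is made of the oxygen, C5 and C6, and the vinyl end is made of C2 and C1, with C1 as a terminal methylene. At the reacting atoms, C2 bears a para-bromophenyl group, C6 a single hydrogen and C1 two hydrogens. Throughout this class one molecule becomes another; both reaction energies are differences between the reactant and the product, each at its lowest located minimum, product side less reactant side; the level is B3LYP-D3(BJ)/def2-SVP in the gas phase, for geometries and harmonic frequencies too. This step's reaction energy: 0.4 kcal/mol in electronic energy, -0.7 kcal/mol with zero-point energy; the correction is -1.1 kcal/mol. The correction is a change in zero-point energy, the energy that every vibration keeps even at absolute zero: as many molecules leave as entered, and what changes is how stiff the vibrations are. Whatever the class, over 14,077 computed steps in which one molecule becomes another, the largest with 26 non-hydrogen atoms, the middle one of the corrections is 0.0 kcal/mol; four in five stay between -0.9 kcal/mol and +1.8 kcal/mol; for a step whose class is not counted, that gives: the electronic reaction energy as it stands, margin 1.8 kcal/mol. The 919 steps counted for this class have their median correction at -1.0 kcal/mol, and four in five of the corrections lie between -1.3 kcal/mol and -0.6 kcal/mol; the step told here stands inside that range. To estimate the reaction energy with zero-point energy of a further step of this class, take 1.0 kcal/mol off its electronic reaction energy and allow 0.4 kcal/mol (how far that range reaches from its median); such a margin covers the correction alone and says nothing of how accurate either reaction energy is. Here the rule by the count of molecules leaves 0.4 kcal/mol as it stands, and the calculation gives -0.7 kcal/mol: a gap of 1.1 kcal/mol, inside that rule's margin of 1.8 kcal/mol. With the class's median instead, 0.4 kcal/mol less 1.0 kcal/mol makes -0.6 kcal/mol, 0.1 kcal/mol away from the computed -0.7 kcal/mol, inside the class's margin of 0.4 kcal/mol; on this step the class's rule is the closer of the two.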